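In `C[CH:8](C)[CH3:7].[H]/[N:1]=[CH:5]/N>>C[C:8](C)=[CH2:7].N[CH2:5][NH2:1]`, the bonds to be made are H8-C5 and H7-N1, and the bonds to be broken are C8-H8 and C7-H7. A carbon-hydrogen bond forms, a hydrogen-nitrogen bond forms, two carbon-hydrogen bonds break, a carbon-carbon single bond becomes a double bond and a carbon-nitrogen double bond becomes a single bond: this pattern the step shares with the other members of its class, steps that start from two molecules, all from a public data set, all recomputed alike. Membership goes by the changing bonds and by which of them share an atom, not by what else the molecules bear; the largest member has 9 non-hydrogen atoms.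

Which molecule gives up the two hydrogens? It is the alkane isobutane, `C[CH:8](C)[CH3:7]`. H8 is the lone hydrogen on its tertiary carbon C8, and H7 is one of the three hydrogens on C7, a methyl carbon bonded to C8. Besides C7 and H8, C8 bears two further methyl groups.

Which molecule takes them up? It is formamidine, `[H]/[N:1]=[CH:5]/N`, and they add across its C5-N1 double bond. C5 carries one hydrogen and an amino group, while N1 carries one hydrogen.

How are the reacting atoms linked at the saddle point? They form a ring of six atoms, running through C8, H8, C5, N1, H7 and C7.

What is new in the products? C8-C7 rises to a double bond, which makes isobutene, `[CH2:7]=[C:8](C)C`, with C7 as its methylene end. C5-N1 drops to a single bond, which makes methanediamine, `N[CH2:5][NH2:1]`: C5 bears two hydrogens and two nitrogens, and N1 is an amino group.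

On geometries from B3LYP-D3(BJ)/def2-SVP throughout: electronic energies in the gas phase, with barriers from the separated molecules.

From B3LYP/def2-SVP to B3LYP-D3(BJ)/def2-SVP this step's barrier goes from 56.1 kcal/mol to 50.3 kcal/mol: by -5.8 kcal/mol. Among the 54 steps of its class computed alike the median move is -5.8 kcal/mol; between -6.6 kcal/mol and -4.8 kcal/mol lie eight of ten: this step lies inside that span. What carries over to a next step computed alike is the barrier at B3LYP/def2-SVP plus the class's median, with an allowance of 1.0 kcal/mol, as an estimate of the barrier at B3LYP-D3(BJ)/def2-SVP: eight of ten or more of the counted steps lay inside. This step's own barriers, 56.1 kcal/mol at B3LYP/def2-SVP and 50.3 kcal/mol at B3LYP-D3(BJ)/def2-SVP, differ by 5.8 kcal/mol; the class's median added gives a sum of 50.3 kcal/mol, 0.0 kcal/mol away: within the allowance. This step is itself among the 54 steps counted.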